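What sits on the reacting atoms? The reaction as drawn is `COC[N:4]=[N+:5]=[N-:6].c1coc([C:9]#[CH:8])n1>>COC[n:4]1[n:5][n:6][c:9](-c2ncco2)[cH:8]1`. The azide `COC[N:4]=[N+:5]=[N-:6]` bears a methoxymethyl group on N4, while N6 stands bare at the other end of the chain. The alkyne `[CH:8]#[C:9]c1ncco1` has a hydrogen on C8 and an oxazol-2-yl ring on C9. Two new bonds form, N4-C8 and N6-C9, and the product is `COCn1cc(-c2ncco2)nn1`.

What is changed? The second member takes the alkyne `[CH:8]#[C:9]c1ccccc1F`, with a 2-fluorophenyl ring on C9 in place of the oxazol-2-yl ring, and gives `COC[n:4]1[cH:8][c:9](-c2ccccc2F)[n:6][n:5]1`. The azide is the same. The changed group stands directly on C9, one end of the new bond N6-C9.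

What should the change do? The forecaster reasoned that the comparison would rest on the way each ring would conjugate with the triple bond and polarise it. A 2-fluorophenyl ring should have a mild effect on the alkyne. An oxazol-2-yl ring should withdraw electron density and conjugate fully with the triple bond. The forecaster mistook C9 for the carbon that such a ring makes electrophilic, which is in fact the far carbon, C8, and so expected N6 to attack C9 more readily in the oxazol-2-yl member. The forecaster concluded that the oxazol-2-yl member would have the lower barrier, and it guessed a size for the gap.

Read every energy as electronic energy at ωB97M-V/def2-TZVP on geometries from B3LYP-D3(BJ)/def2-SVP in the gas phase unless the sentence names something else, and every barrier as measured from the separated molecules. The blind forecast that the oxazol-2-yl member would have the lower barrier holds: the barrier in electronic energy above the separated molecules at ωB97M-V/def2-TZVP//B3LYP-D3(BJ)/def2-SVP in the gas phase for the 2-fluorophenyl member, 19.6 kcal/mol, is higher than that for the oxazol-2-yl member, 18.3 kcal/mol. As to the size, the blind forecast of 1.5 kcal/mol for the gap by which the oxazol-2-yl member would lie below the other, both barriers taken in electronic energy above the separated molecules at ωB97M-V/def2-TZVP//B3LYP-D3(BJ)/def2-SVP in the gas phase, came out 0.2 kcal/mol too large, which counts as a hit. In the calculation, the barrier in electronic energy above the separated molecules at ωB97M-V/def2-TZVP//B3LYP-D3(BJ)/def2-SVP in the gas phase of the 2-fluorophenyl member lies 1.3 kcal/mol above that of the oxazol-2-yl member.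

What do the transition states look like? Bond orders are Wiberg bond orders in the IAO basis and charges are IAO charges, at B3LYP-D3(BJ)/def2-SVP. The transition state is early in both members. The new bond at the changed carbon is N6-C9, and its partner is N4-C8. At the transition state of the oxazol-2-yl member, N4-C8 and N6-C9 are about equally far along. Between the two members, the two members are about the same in the share of its change in bond order that N4-C8 has made, the share of its change in bond order that N6-C9 has made, the charge on N4 and the charge on N6, all at the transition state.

What differs, then? On the carbon that carries the changed group, the charge on C9 at the transition state of the 2-fluorophenyl member, -0.05 e, is more positive than that at the transition state of the oxazol-2-yl member, -0.08 e. At the terminal carbon the calculation has C8 with a charge of -0.16 e at the transition state of the oxazol-2-yl member, beside C8 with a charge of -0.18 e at the transition state of the 2-fluorophenyl member.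

Where does the step end? For the whole step, the reaction energy in electronic energy between the separate, relaxed molecules of the two sides at ωB97M-V/def2-TZVP//B3LYP-D3(BJ)/def2-SVP in the gas phase for the oxazol-2-yl member, -78.1 kcal/mol, is lower than that for the 2-fluorophenyl member, -77.0 kcal/mol. Finally, the barrier in electronic energy above the separated molecules at B3LYP-D3(BJ)/def2-SVP in the gas phase for the oxazol-2-yl member, 13.2 kcal/mol, and that for the 2-fluorophenyl member, 13.8 kcal/mol, are about the same.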